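Question: for the addition of `[CH2:9]=[C:7](C)[N+](=O)[O-]` to `Br[c:3]1[cH:4][cH:1]o[cH:6]1`, which numbers may be quoted as the barrier of the one saddle point?

Start from the drawn structures. In the five-membered ring the oxygen sits between C1 and C6, and C3, next to C6, carries the bromine. In the alkene C7 carries both the methyl group and the nitro group, while C9 is a plain methylene end. The bonds C1-C9 and C6-C7 form. C1-C4 and C3-C6 each drop to a single bond, and so does C9-C7. C4-C3 rises to a double bond. The product `C[C@]1([N+](=O)[O-])C[C@@H]2C=C(Br)[C@H]1O2` is an oxygen-bridged bicycle, and the reacting atoms form a ring of six at the exo transition state.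

The forecaster reasoned that the nitro group pulls electron density out of the alkene and that this should ease the climb. It reasoned that the methyl group on C7 and the bromine on C3 should each add something to the barrier. For the reaction energy the forecaster argued that two pi bonds are traded for two sigma bonds, but that the ring's lost stabilisation and the bridged, quaternary product should trim the release.

As a convention, energies are given in electronic energy at ωB97M-V/def2-TZVP//B3LYP-D3(BJ)/def2-SVP in the gas phase, unless something else is named, and a barrier is counted from the separated molecules. The saddle point then stands at a barrier of 19.0 kcal/mol in electronic energy above the separated molecules at ωB97M-V/def2-TZVP//B3LYP-D3(BJ)/def2-SVP in the gas phase. On this height: the blind forecast of 17.0 kcal/mol for the barrier in electronic energy above the separated molecules at ωB97M-V/def2-TZVP//B3LYP-D3(BJ)/def2-SVP in the gas phase lies 2.0 kcal/mol under the calculated value and counts as a hit. The product side comes out with a -17.3 kcal/mol reaction energy in electronic energy between the separate, relaxed molecules of the two sides at ωB97M-V/def2-TZVP//B3LYP-D3(BJ)/def2-SVP in the gas phase. The blind forecast of -18.0 kcal/mol for the reaction energy in electronic energy between the separate, relaxed molecules of the two sides at ωB97M-V/def2-TZVP//B3LYP-D3(BJ)/def2-SVP in the gas phase lies 0.7 kcal/mol under the calculated value and counts as a hit.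

Now the kind of energy, one kind at a time. For the zero-point term, going from electronic energy to electronic energy with zero-point energy at B3LYP-D3(BJ)/def2-SVP in the gas phase raises the barrier, counted from the separated molecules, by 1.3 kcal/mol. Next, going from electronic energy to enthalpy at B3LYP-D3(BJ)/def2-SVP in the gas phase moves the barrier, counted from the separated molecules, by 0.7 kcal/mol, which counts as about the same. With the thermal and entropic terms included, the same saddle point carries a barrier of 33.9 kcal/mol in free energy (harmonic, 1 atm) above the separated molecules at ωB97M-V/def2-TZVP//B3LYP-D3(BJ)/def2-SVP in the gas phase. Treating the low modes differently gives a barrier of 34.2 kcal/mol in free energy (low modes after Grimme, 1 atm) above the separated molecules at ωB97M-V/def2-TZVP//B3LYP-D3(BJ)/def2-SVP in the gas phase. The standard state of a free energy for dissolved species is a fixed concentration of each species in place of a fixed gas pressure. On that standard state the calculation has a barrier of 32.0 kcal/mol in free energy (harmonic, 1 M) above the separated molecules at ωB97M-V/def2-TZVP//B3LYP-D3(BJ)/def2-SVP in the gas phase.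

Last comes the level of theory: keeping the structures of the saddle point and of the minima on both sides as B3LYP-D3(BJ)/def2-SVP gave them, the barrier in electronic energy above the separated molecules in the gas phase is 14.5 kcal/mol at B3LYP-D3(BJ)/def2-SVP, 14.2 kcal/mol at PBE0-D3(BJ)/def2-TZVP, 20.9 kcal/mol at ωB97X-D/def2-TZVP and 19.0 kcal/mol at ωB97M-V/def2-TZVP. Against the level of the geometry, in electronic energy in the gas phase, the change from B3LYP-D3(BJ)/def2-SVP to PBE0-D3(BJ)/def2-TZVP//B3LYP-D3(BJ)/def2-SVP moves the barrier, counted from the separated molecules, by 0.3 kcal/mol, which counts as about the same. Likewise, in electronic energy in the gas phase, the change from B3LYP-D3(BJ)/def2-SVP to ωB97X-D/def2-TZVP//B3LYP-D3(BJ)/def2-SVP raises the barrier, counted from the separated molecules, by 6.4 kcal/mol.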